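Two bonds have to be broken in `CC[n:2]1[n:1][c:6](-c2ccccn2)[o:7][c:5]1=O>>CC[N-:2][N+:1]#[C:6]c1ccccn1.O=[C:5]=[O:7]`, C6-O7 and N2-C5. As drawn, from left to right, this step is a loss of carbon dioxide from a 1,3,4-oxadiazol-2(3H)-one to a nitrile imine. The reactant is built on a five-membered ring of N2, N1, C6, O7 and C5. N2 carries an ethyl group and is bonded to the ring carbonyl carbon C5, which bears an exocyclic oxygen as well as O7. C6 is joined to N1 by a double bond and carries a pyridyl group, attached through the ring carbon next to the pyridine nitrogen. Loss of the two bonds opens the ring at two places and splits it into two molecules; no bond forms between atoms that were apart. The open chain `CC[N-:2][N+:1]#[C:6]c1ccccn1` is new: C6-N1 is a triple bond there, N1 bears a formal positive charge, and the ethyl-bearing N2 bears a formal negative charge. C5 departs with both oxygens as `O=[C:5]=[O:7]`, in which C5-O7 rises to a double bond. Electronic energies in the gas phase, barriers from the reactant at its lowest located minimum; both levels on geometries from B3LYP-D3(BJ)/def2-SVP. From M06-2X/def2-TZVP to ωB97M-V/def2-TZVP this step's barrier goes from 58.5 kcal/mol to 59.8 kcal/mol: by +1.3 kcal/mol. The moves of 111 steps computed alike in its class have the median +0.9 kcal/mol; between +0.5 kcal/mol and +1.5 kcal/mol fall eight of ten moves: this step lies inside that span. For a next step of this class computed alike, add the class's median to its barrier at M06-2X/def2-TZVP and allow 0.6 kcal/mol either way for the barrier at ωB97M-V/def2-TZVP: the sum lay that near in eight of ten or more of the steps counted. If nothing is added, this step's barrier at M06-2X/def2-TZVP is 1.3 kcal/mol off the one at ωB97M-V/def2-TZVP; the median puts the sum at 59.4 kcal/mol, a distance of 0.4 kcal/mol: within the allowance. This step is one of the 111 steps counted.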